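`Fc1ccccc1[C@:10]12[CH:1]=[CH:11][C@H:6]([CH:4]=[CH:9]1)[CH2:3][CH2:2]2>>Fc1ccccc1-[c:10]1[cH:1][cH:11][cH:6][cH:4][cH:9]1.[CH2:3]=[CH2:2]`

`c1coc([C@@:10]23[CH:1]=[CH:11][C@@H:6]([CH:4]=[CH:9]2)[CH2:3][CH2:2]3)c1>>c1coc(-[c:10]2[cH:1][cH:11][cH:6][cH:4][cH:9]2)c1.[CH2:3]=[CH2:2]`

Taken from left to right as drawn, the one reaction is a retro-Diels-Alder loss of an alkene from a bicyclooctadiene to an arene and so is the other.

The bicyclic core and its atom labels are the same in both reactions. On the left-hand side of the 2-fluorophenyl member and of the 2-furyl member stands a single molecule, a bicyclooctadiene with bridgehead carbons C10 and C6. Three bridges link these two atoms: C1 and C11, joined by a double bond; C9 and C4, also joined by a double bond; and the saturated pair C2 and C3, with C2 on C10 and C3 on C6. On the right-hand side stand two molecules: ethylene, made of C3 and C2, and a compound with two rings joined by a single bond.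

C10-C2 and C6-C3 are gone on the right-hand side. C3-C2 rises to a double bond. C10, C1, C11, C6, C4 and C9 now make up a benzene ring, which the left-hand side does not have.

One group is changed from member to member, the group on C10. In the 2-fluorophenyl member it is a benzene ring with fluorine on the carbon next to the one bonded to C10. In the 2-furyl member it is a five-membered ring with one oxygen, bonded to C10 through a carbon next to that oxygen. On the left-hand side the group sits directly on C10, an atom that loses a bond. On the right-hand side it sits on the same atom, now a member of the new benzene ring.

One definition serves both members: right-hand side less left-hand side, taken between the separate, relaxed molecules of the two sides; a difference of 1.0 kcal/mol or less is too close to call; above that, the lower reaction energy is the more negative or less positive one; what is compared throughout is the reaction energy at B3LYP-D3(BJ)/def2-SVP in the gas phase; neither kind of energy has structures of its own: structures and harmonic frequencies are those of B3LYP-D3(BJ)/def2-SVP; in the free energies the temperature is 298.15 K and each molecule is an ideal gas at 1 atm; one molecule ends as two in both reactions: translation and rotation are gained at the cost of vibration, a gain of entropy that the free energy counts and the electronic energy does not.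

For the reaction energy in electronic energy the calculation returns -6.6 kcal/mol for the 2-fluorophenyl member and -8.6 kcal/mol for the 2-furyl member: a difference of 2.0 kcal/mol, and the 2-furyl member lies lower.

The 2-fluorophenyl member has a reaction energy of -23.0 kcal/mol in free energy, the 2-furyl member one of -24.6 kcal/mol: the 2-furyl member is lower in reaction energy by 1.6 kcal/mol.

On paper, the 2-furyl member's reaction forwards and the 2-fluorophenyl member's backwards add up to an exchange, whose energy is the 2-furyl member's reaction energy less the 2-fluorophenyl member's.

As the kind of energy changes, the 2-fluorophenyl member's reaction energy shifts by -16.4 kcal/mol, the 2-furyl member's by -16.0 kcal/mol; that takes the difference from -2.0 kcal/mol to -1.6 kcal/mol: a change of 0.4 kcal/mol.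

For 62 pairs from 62 reactions of the class, one reaction energy shifts by 16.3 kcal/mol and a pair's difference by 0.2 kcal/mol (median sizes); in eight pairs out of ten the difference changes by 0.6 kcal/mol at most; for the 26 pairs that can be ranked in electronic energy, the ranking in free energy is the same in 24, reversed in none and too close to call in 2; this pair was itself counted.

For a pair of the class that was not counted, take the difference as it stands in electronic energy and use that value in free energy: eight pairs out of ten stay within 0.6 kcal/mol; of the 26 ranked pairs the ranking survives in 24; one reaction energy alone shifts by 16.3 kcal/mol in the median, at least double the 0.2 kcal/mol of a difference; the counts compare one setting with the other and give no verdict on the harmonic treatment.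

Carried over unchanged, this pair's difference would be off by 0.4 kcal/mol, within the 0.6 kcal/mol allowed; and the 2-furyl member keeps the lower reaction energy from electronic energy to free energy.

How often such an estimate holds was counted on some computed cases of the class; for further cases it may hold less often.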